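In `C[C:2]1=[CH:9][C:6](=O)[C@H:3]1F>>C/[C:2]([CH:9]=[C:6]=O)=[CH:3]\F`, the reactant is a cyclobutenone, a ring of four carbon atoms. C6 is the carbonyl carbon of the ring. Its neighbour C3 carries the fluorine and one hydrogen and is the ring's stereocentre. C2 carries the methyl group and is bonded to C3 on one side and to C9 on the other, and C9, which bears one hydrogen, closes the ring by its bond to C6. The ring's carbon-carbon double bond is C9-C2. So the fluorine and the methyl group stand on adjacent ring atoms, and the carbonyl group stands next to the carbon with the fluorine.

The product has no ring, and it is an isomer of the reactant. The ring bond between the carbonyl carbon and the fluorine-bearing carbon, C6-C3, breaks. One bond breaks, none forms, and three bonds change their order. C6-C9 rises to a double bond, so C6 holds double bonds to both its oxygen and C9, the arrangement of a ketene group. C2-C3 rises to a double bond, and C9-C2 drops to a single bond. Two electron pairs are redrawn in this way: the pair of C6-C3 and the pair of the ring's double bond. The oxygen stays on C6, and the fluorine stays on C3, which is no stereocentre in the product as drawn. There the fluorine and the methyl group stand on the same side of the C2-C3 double bond. How high is the barrier to this ring opening?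

Energies are electronic, at B3LYP-D3(BJ)/def2-SVP; the barrier is counted from the minimum at the reactant end of the path; each number in a solvent rests on single points at the gas-phase geometries and is set against the gas phase; 0.5 kcal/mol or less counts as about the same. For the ring opening the calculation finds a barrier of 22.6 kcal/mol in the gas phase. Acetonitrile raises the barrier by 1.9 kcal/mol in the conductor-like model and raises it by 2.6 kcal/mol in SMD. Toluene raises the barrier by 1.1 kcal/mol in the conductor-like model and raises it by 1.7 kcal/mol in SMD. In the conductor-like model the barrier comes out 0.8 kcal/mol higher in acetonitrile than in toluene. Charges are IAO charges. The labelled atoms are the four ring carbons as drawn, C2, C3, C6 and C9: C6-C3 breaks, C6-C9 and C2-C3 rise to double bonds, and C9-C2 drops to a single bond. At the transition state the labelled atoms bear about as much charge, signs aside, as at the reactant end of the path. In every 100 steps computed alike whose labelled atoms bear about as much charge, signs aside, at the transition state, acetonitrile in the conductor-like model lowers the barrier in 51, raises it in 16 and leaves it about the same in 33: this step belongs to the 16 with the higher barrier; in SMD acetonitrile raises this step's barrier.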